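The one bond that has to break in `CO[C@@H:1]1[CH:2]=[C:3](Oc2ccccc2)[C:6]1=O>>CO/[CH:1]=[CH:2]\[C:3](Oc1ccccc1)=[C:6]=O` is C6-C1, and no bond has to be made between atoms that are not yet joined. The step drawn here, read from left to right, is an electrocyclic ring opening of a cyclobutenone to a vinylketene.

The reactant is a four-membered ring of carbon atoms that holds one ring double bond and one ketone carbonyl group. Its ring atoms carry the labels C1, C2, C3 and C6, linked in that sequence, and C6 is joined back to C1. C1 is the one saturated ring atom: it bears a hydrogen and a methoxy group, and the reactant is drawn with a defined configuration at this stereocentre. C2 bears a hydrogen and shares the ring double bond with C3. C3 bears the phenoxy group, bound through its oxygen, and is also joined to C6. C6 is the carbonyl carbon, with its oxygen outside the ring and C1 and C3 as its other two neighbours. C6-C1 thus links the carbonyl carbon to the carbon that bears the methoxy group, and the phenoxy group stands on the other neighbour of the carbonyl carbon.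

C6-C1 is lost and the ring opens. C2-C1 rises to a double bond, C3-C2 drops to a single bond, and C6-C3 rises to a double bond. The product `CO/[CH:1]=[CH:2]\[C:3](=[C:6]=O)Oc1ccccc1` is an open chain. New in it are the ketene unit, where C6 now bears two double bonds, one to C3 and one to its oxygen, and the alkene between C1 and C2, drawn cis with respect to the methoxy group and C3. C1 is no longer a stereocentre. The phenoxy and methoxy groups stay on the atoms that bore them.

Both barriers are electronic energies in the gas phase, counted from the reactant at its lowest located minimum, on geometries from B3LYP-D3(BJ)/def2-SVP. This step's barrier is 36.6 kcal/mol at B3LYP-D3(BJ)/def2-SVP and 40.7 kcal/mol at ωB97M-V/def2-TZVP: it moves by +4.1 kcal/mol. The 578 steps of its class computed alike show +3.4 kcal/mol in the median for that change, eight of ten between +2.4 kcal/mol and +4.4 kcal/mol: this step lies inside that span. A next step of this class computed alike: its barrier at B3LYP-D3(BJ)/def2-SVP plus the class's median, give or take 1.0 kcal/mol, is what to expect at ωB97M-V/def2-TZVP: it held in eight of ten or more of these steps. For this step the sum is 40.0 kcal/mol and the barrier at ωB97M-V/def2-TZVP 40.7 kcal/mol: 0.7 kcal/mol apart, within the allowance.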